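`N#C[C@H:2]1[C:4](=O)[CH:3]=[C:6]1F`

The ring here has four atoms. C2 carries the cyano group and one hydrogen, and it sits next to the carbonyl carbon C4. C6 carries the fluorine and is joined by the ring double bond to C3, which carries one hydrogen.

The step as drawn is `N#C[C@H:2]1[C:4](=O)[CH:3]=[C:6]1F>>N#C/[CH:2]=[C:6](/F)[CH:3]=[C:4]=O`. Reading one side against the other, C4-C2 breaks, C4-C3 rises to a double bond, C6-C2 rises to a double bond and C3-C6 drops to a single bond. The step drawn here, read from left to right, is an electrocyclic ring opening of a cyclobutenone to a vinylketene.

From these structures one would expect the cyano group on the breaking carbon to make the opening easier. The forecaster reasoned that this group should spread the developing pi density in the transition state. It expected the same group to be conjugated with the new double bond in the product, lowering both the barrier and the product energy. The fluorine on C6 was thought to sit uncomfortably in the ring. The forecaster assumed that opening the ring would pay back the cost of forming the ketene. It concluded that the cyano group would ease the barrier and that the reaction would run slightly downhill.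

How high is the climb? Barriers are counted from the reactant at its lowest located minimum; unless something else is named they are given in electronic energy, in the gas phase, at ωB97M-V/def2-TZVP//B3LYP-D3(BJ)/def2-SVP. Opening the ring takes a 20.3 kcal/mol barrier in electronic energy above the reactant at its lowest located minimum at ωB97M-V/def2-TZVP//B3LYP-D3(BJ)/def2-SVP in the gas phase. The blind forecast of 25.0 kcal/mol for the barrier in electronic energy above the reactant at its lowest located minimum at ωB97M-V/def2-TZVP//B3LYP-D3(BJ)/def2-SVP in the gas phase came out 4.7 kcal/mol too high.

Now the bare figure gets its corrections. Adding the vibrational ground state, the step shows an 18.9 kcal/mol barrier in electronic energy with zero-point energy above the reactant at its lowest located minimum at ωB97M-V/def2-TZVP//B3LYP-D3(BJ)/def2-SVP in the gas phase. Next comes an 18.9 kcal/mol barrier in enthalpy above the reactant at its lowest located minimum at ωB97M-V/def2-TZVP//B3LYP-D3(BJ)/def2-SVP in the gas phase. The next figure is the one that enters the rate of a step. For this opening the calculation finds an 18.8 kcal/mol barrier in free energy (harmonic, 1 atm) above the reactant at its lowest located minimum at ωB97M-V/def2-TZVP//B3LYP-D3(BJ)/def2-SVP in the gas phase. Reworking the low modes brings an 18.9 kcal/mol barrier in free energy (low modes after Grimme, 1 atm) above the reactant at its lowest located minimum at ωB97M-V/def2-TZVP//B3LYP-D3(BJ)/def2-SVP in the gas phase. Changing the standard state brings an 18.8 kcal/mol barrier in free energy (harmonic, 1 M) above the reactant at its lowest located minimum at ωB97M-V/def2-TZVP//B3LYP-D3(BJ)/def2-SVP in the gas phase and an 18.9 kcal/mol barrier in free energy (low modes after Grimme, 1 M) above the reactant at its lowest located minimum at ωB97M-V/def2-TZVP//B3LYP-D3(BJ)/def2-SVP in the gas phase.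

The method changes next, on unchanged structures. With the saddle point and the minima on both sides kept as optimised at B3LYP-D3(BJ)/def2-SVP, the barrier in electronic energy above the reactant at its lowest located minimum in the gas phase comes to 17.6 kcal/mol at B3LYP-D3(BJ)/def2-SVP, 17.3 kcal/mol at B3LYP-D3(BJ)/6-31G(d), 19.8 kcal/mol at M06-2X/def2-TZVP, 18.7 kcal/mol at PBE0-D3(BJ)/def2-TZVP and 20.3 kcal/mol at ωB97M-V/def2-TZVP. Taking the comparisons singly, in electronic energy in the gas phase, the change from B3LYP-D3(BJ)/def2-SVP to B3LYP-D3(BJ)/6-31G(d)//B3LYP-D3(BJ)/def2-SVP moves the barrier, counted from the reactant at its lowest located minimum, by 0.3 kcal/mol, which counts as about the same. Next, in electronic energy in the gas phase, the change from B3LYP-D3(BJ)/def2-SVP to M06-2X/def2-TZVP//B3LYP-D3(BJ)/def2-SVP raises the barrier, counted from the reactant at its lowest located minimum, by 2.2 kcal/mol. Then, in electronic energy in the gas phase, the change from B3LYP-D3(BJ)/def2-SVP to PBE0-D3(BJ)/def2-TZVP//B3LYP-D3(BJ)/def2-SVP raises the barrier, counted from the reactant at its lowest located minimum, by 1.1 kcal/mol.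

Solvent comes last. Going from the gas phase to a conductor-like polarizable continuum model of acetonitrile at B3LYP-D3(BJ)/def2-SVP, in electronic energy, moves the barrier, counted from the reactant at its lowest located minimum, by 0.3 kcal/mol, which counts as about the same, and going from the gas phase to the SMD (solvation model based on density) continuum model of acetonitrile at B3LYP-D3(BJ)/def2-SVP, in electronic energy, moves the barrier, counted from the reactant at its lowest located minimum, by 0.9 kcal/mol, which counts as about the same. Going from the gas phase to a conductor-like polarizable continuum model of toluene at B3LYP-D3(BJ)/def2-SVP, in electronic energy, moves the barrier, counted from the reactant at its lowest located minimum, by 0.2 kcal/mol, which counts as about the same, and going from the gas phase to the SMD (solvation model based on density) continuum model of toluene at B3LYP-D3(BJ)/def2-SVP, in electronic energy, moves the barrier, counted from the reactant at its lowest located minimum, by 0.8 kcal/mol, which counts as about the same.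

That leaves the vinylketene at the far side of the saddle point. The step has a reaction energy of -8.4 kcal/mol in electronic energy between the minima at the two ends of the path at ωB97M-V/def2-TZVP//B3LYP-D3(BJ)/def2-SVP in the gas phase. It also has a reaction energy of -11.5 kcal/mol in electronic energy between the minima at the two ends of the path at B3LYP-D3(BJ)/def2-SVP in the gas phase. The opening shows a reaction energy of -10.1 kcal/mol in electronic energy between the separate, relaxed molecules of the two sides at ωB97M-V/def2-TZVP//B3LYP-D3(BJ)/def2-SVP in the gas phase. The blind forecast of -3.0 kcal/mol for the reaction energy in electronic energy between the separate, relaxed molecules of the two sides at ωB97M-V/def2-TZVP//B3LYP-D3(BJ)/def2-SVP in the gas phase came out 7.1 kcal/mol too high.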